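I start with the drawing: `C[c:6]1[n:4][n:5][cH:8][n:3][n:10]1.CC(C)(C)[CH:11]=[CH2:1]>>CC(C)(C)[C@H:11]1[C@:6]2(C)[N:4]=[N:5][C@@H:8]([N:3]=[N:10]2)[CH2:1]1`. The ring `C[c:6]1[n:4][n:5][cH:8][n:3][n:10]1` has a methyl group on C6 and a hydrogen on C8. The alkene `[CH2:1]=[CH:11]C(C)(C)C` has a tert-butyl group on C11, and C1 is its methylene end. C6-C11 forms and C8-C1 forms. So the tert-butyl group stands on an atom that gains a bond, and that bond goes to the carbon with the methyl group. The other member is the hydrogen member, with `[CH2:11]=[CH2:1]` as its alkene: hydrogen on C11 in place of the tert-butyl group. That is the one change.

What would that change do to the barrier? The forecaster reasoned that an alkyl group on the alkene would raise its filled pi orbital and favor attack by the ring. The forecaster expected the tert-butyl group and the methyl group on C6 to be pushed toward one another as the new bond develops. The forecaster judged that this penalty would outweigh the electronic benefit. The forecaster expected the hydrogen member to have the lower barrier, and it guessed a size for the gap between the two.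

Unless something else is named, an energy here is an electronic energy at ωB97M-V/def2-TZVP on geometries from B3LYP-D3(BJ)/def2-SVP in the gas phase, and a barrier is counted from the separated molecules. The blind forecast that the hydrogen member would have the lower barrier holds: the barrier in electronic energy above the separated molecules at ωB97M-V/def2-TZVP//B3LYP-D3(BJ)/def2-SVP in the gas phase for the hydrogen member, 12.3 kcal/mol, is lower than that for the tert-butyl member, 18.4 kcal/mol. On the size of the gap, the blind forecast of 3.0 kcal/mol for the gap by which the hydrogen member would lie below the other, both barriers taken in electronic energy above the separated molecules at ωB97M-V/def2-TZVP//B3LYP-D3(BJ)/def2-SVP in the gas phase, came out 3.1 kcal/mol too small. In the calculation, the barrier in electronic energy above the separated molecules at ωB97M-V/def2-TZVP//B3LYP-D3(BJ)/def2-SVP in the gas phase of the tert-butyl member lies 6.1 kcal/mol above that of the hydrogen member.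

Now I go to the two transition states. By bond order is meant the Wiberg bond order in the IAO basis, by charge the IAO charge, at B3LYP-D3(BJ)/def2-SVP. The change sits at C11. The bond to ask about next is C6-C11. I commit to C11, its alkene end. The charge on C11 at the transition state of the hydrogen member, -0.26 e, is more negative than that at the transition state of the tert-butyl member, -0.09 e. Its ring end is C6, the carbon with the methyl group. The charge on C6 at the transition state of the hydrogen member, 0.20 e, is more positive than that at the transition state of the tert-butyl member, 0.17 e.

Then I turn to C8-C1, and to the progress of both new bonds. The two members are about the same in the mean share of their change in bond order that the two forming bonds have made, the charge on C8 and the charge on C1, all at the transition state.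

How evenly do the two bonds form? The synchronicity at the transition state of the tert-butyl member, 0.82, is smaller than that at the transition state of the hydrogen member, 0.97. I note the hydrogen member on its own. C8-C1 and C6-C11 are about equally far along at the transition state of the hydrogen member.

Where does the step end? The reaction energy in electronic energy between the separate, relaxed molecules of the two sides at ωB97M-V/def2-TZVP//B3LYP-D3(BJ)/def2-SVP in the gas phase for the hydrogen member, -27.8 kcal/mol, is lower than that for the tert-butyl member, -22.2 kcal/mol.

One last look at the barriers: the barrier in electronic energy above the separated molecules at B3LYP-D3(BJ)/def2-SVP in the gas phase for the hydrogen member, 8.6 kcal/mol, is lower than that for the tert-butyl member, 13.7 kcal/mol.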